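On seeing `C([n:8]1[cH:5][c:9](nn1)CO/N=C1/C(Nc2c1cccc2)=O)c1cc(C(F)(F)F)ccc1.[CH3:7]>>c12/C(=N\OC[C:9]3[C@@H:5]([CH3:7])[N:8](N=N3)Cc3cc(C(F)(F)F)ccc3)C(Nc1cccc2)=O`, the forecaster thought first of what the ring would lose. It reasoned that a methyl group added at C5 would cost the ring its aromatic character, and that this would be the main cost of the step.

The step is an addition of a small carbon radical to a ring carbon of a five-membered aromatic ring.

What stands in the drawing? The five-membered ring of the substrate holds two carbons and three nitrogens in a row. C5 carries one hydrogen. N8 carries a benzyl group whose ring bears a trifluoromethyl group, and C9 carries a methylene joined through oxygen to an oxime nitrogen. The new bond is C5-C7. In the product C5 is joined to C7, C9, N8 and one hydrogen, and the unpaired electron is drawn on C9.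

How high should the barrier be? The forecaster judged the methyl radical to be small and polar effects to be modest. It expected C5 to be open to attack, since that carbon bore only hydrogen. It thought the trifluoromethyl-substituted ring and the oxime part too remote to count for much. The forecaster also thought the triazole less aromatic than benzene. It expected the new carbon-carbon bond to pay back part of the cost, and it expected the spread of the radical over C9 and the azo nitrogens to help as well.

What of the forming bond? The forecaster pictured an early transition state, since the step should be only moderately exothermic. It expected C5-C7 to be long there.

Now the calculation. The source of geometries and energies is OrbMol v2, a neural network potential. Gas-phase electronic energy is meant, measured from the separate molecules.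

For this addition the computation yields a barrier of 8.2 kcal/mol. The blind forecast of 10.0 kcal/mol for the barrier came out 1.8 kcal/mol too high. The barrier rests on a single starting conformer.

How much energy separates the two sides? This step has a reaction energy of -19.6 kcal/mol between the isolated, relaxed molecules of both sides.

What do the two ring bonds at C5 look like? The first shows a C9-C5 separation of 1.37 Å at the path's start, a C9-C5 distance of 1.40 Å at the transition state and a C9-C5 distance of 1.50 Å at the product end of the path. The second shows C5-N8 of length 1.34 Å in the path's first minimum, a C5-N8 distance of 1.37 Å at the saddle and a C5-N8 distance of 1.45 Å at the path's product end.

And the new bond itself? The optimised structures show C5-C7 of length 1.53 Å at the end of the path and a C5-C7 distance of 2.18 Å at the transition state. The forecast of 2.27 Å for C5-C7 lay 0.09 Å too long. The potential approximates ωB97M-V in def2-TZVPD. The energy of the separated reactants was raised by four tenths of a kcal/mol, a correction fitted to DFT on similar steps.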